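Which bonds have to break and which have to be made in `COC[C@@H:7]1[O:5][O:3][O:2][CH2:4]1>>[O+:2]([O-:3])=[CH2:4].COC[CH:7]=[O:5]`? As drawn, from left to right, this step is a cycloreversion of a primary ozonide to a carbonyl oxide and a carbonyl compound. What do you have on the left? One molecule, a ring of five atoms: two neighbouring carbons and an unbroken chain of three oxygens. How is that ring joined? C4 carries O2, C7 carries O5, and O3 is the middle oxygen. What else sits on the two carbons? C4 is a methylene carbon with two hydrogens, while C7 bears one hydrogen and a methoxymethyl group and is the stereocentre of the drawing. Now C4-C7 and O3-O5 break, and what do you get on the right? Two separate molecules. One is the carbonyl oxide `[CH2:4]=[O+:2][O-:3]`: C4-O2 rises to a double bond, O2 has a formal positive charge and O3 a formal negative charge. The other is the aldehyde `COC[CH:7]=[O:5]`, where O5-C7 rises to a double bond. The geometries come from B3LYP-D3(BJ)/def2-SVP and stay the same at both levels; the energies are electronic, in the gas phase; a reaction energy is the difference between the separate, relaxed molecules of the two sides. At M06-2X/def2-TZVP this step's reaction energy is 11.3 kcal/mol; at ωB97M-V/def2-TZVP it is 11.8 kcal/mol; the shift is +0.5 kcal/mol. Among the 31 steps counted for this class, the median shift is +0.8 kcal/mol, with eight of ten between +0.4 kcal/mol and +1.1 kcal/mol; among those counted, this step lies inside that span. With a further step of this class in hand, add 0.8 kcal/mol to its reaction energy at M06-2X/def2-TZVP to estimate the one at ωB97M-V/def2-TZVP, with a margin of 0.4 kcal/mol, that span's farthest reach from its median; the margin tells how well the one level can stand in for the other in this class, not how accurate either is. Applied to this step, the rule turns 11.3 kcal/mol into 12.1 kcal/mol (plus 0.8 kcal/mol); the calculation at ωB97M-V/def2-TZVP has 11.8 kcal/mol; the difference, 0.3 kcal/mol, is inside the margin.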